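The question is what barrier each of four levels of theory gives for the step drawn below, and by how much each differs from the level at which the geometry was found.

In `O=[C:4]=[C:5](Cl)Cl`, C5 carries two chlorine atoms and is double-bonded to C4, and C4 carries the oxygen. In `CC(C)C[C:2]#[C:7]C(F)(F)F`, the triple bond joins C2 and C7; C2 carries an isobutyl group through its methylene end, and C7 carries a trifluoromethyl group. The reaction as drawn is `O=[C:4]=[C:5](Cl)Cl.CC(C)C[C:2]#[C:7]C(F)(F)F>>CC(C)C[C:2]1=[C:7](C(F)(F)F)[C:4](=O)[C:5]1(Cl)Cl`. As drawn, from left to right, this step is a [2+2] cycloaddition of a ketene with an alkyne to a cyclobutenone. Two bonds form, C5-C2 and C4-C7. C5-C4 drops to a single bond, and C7-C2, a triple bond on the left, is a double bond on the right. The product keeps every group on its atom: both chlorine atoms on C5, the oxygen on C4, the isobutyl group on C2, the trifluoromethyl group on C7. Its ring has four members.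

The saddle point and the minima on both sides were optimised at B3LYP-D3(BJ)/def2-SVP, and each other level is a single point on those structures. How high is the saddle point at the geometry's own level? What does each other level give for it? By how much does each differ from the geometry's own level?

For the energies, what follows is electronic energy at B3LYP-D3(BJ)/def2-SVP in the gas phase, with each barrier counted from the separated molecules, wherever nothing else is named. The optimised saddle point carries an 8.4 kcal/mol barrier above the separated molecules, in electronic energy at B3LYP-D3(BJ)/def2-SVP in the gas phase. The first single point gives an 11.5 kcal/mol barrier above the separated molecules, in electronic energy at M06-2X/6-31G(d)//B3LYP-D3(BJ)/def2-SVP in the gas phase. The other two single points share one basis set. Of these, the second single point gives a 9.8 kcal/mol barrier above the separated molecules, in electronic energy at PBE0-D3(BJ)/def2-TZVP//B3LYP-D3(BJ)/def2-SVP in the gas phase. The third brings a 16.2 kcal/mol barrier above the separated molecules, in electronic energy at ωB97X-D/def2-TZVP//B3LYP-D3(BJ)/def2-SVP in the gas phase.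

Now the two sides of the reaction, taken in the same order of levels. The optimised structures carry a reaction energy of -61.9 kcal/mol between the separate, relaxed molecules of the two sides, in electronic energy at B3LYP-D3(BJ)/def2-SVP in the gas phase. The first single point gives a reaction energy of -61.6 kcal/mol between the separate, relaxed molecules of the two sides, in electronic energy at M06-2X/6-31G(d)//B3LYP-D3(BJ)/def2-SVP in the gas phase. The second brings a reaction energy of -62.0 kcal/mol between the separate, relaxed molecules of the two sides, in electronic energy at PBE0-D3(BJ)/def2-TZVP//B3LYP-D3(BJ)/def2-SVP in the gas phase. The third gives a reaction energy of -57.7 kcal/mol between the separate, relaxed molecules of the two sides, in electronic energy at ωB97X-D/def2-TZVP//B3LYP-D3(BJ)/def2-SVP in the gas phase.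

The shifts of the barrier remain, again in that order of levels. For the first single point, with B3LYP-D3(BJ)/def2-SVP as the reference, M06-2X/6-31G(d)//B3LYP-D3(BJ)/def2-SVP gives a barrier, counted from the separated molecules, that is 3.1 kcal/mol higher, in electronic energy in the gas phase. For the second, with B3LYP-D3(BJ)/def2-SVP as the reference, PBE0-D3(BJ)/def2-TZVP//B3LYP-D3(BJ)/def2-SVP gives a barrier, counted from the separated molecules, that is 1.4 kcal/mol higher, in electronic energy in the gas phase. For the third, with B3LYP-D3(BJ)/def2-SVP as the reference, ωB97X-D/def2-TZVP//B3LYP-D3(BJ)/def2-SVP gives a barrier, counted from the separated molecules, that is 7.8 kcal/mol higher, in electronic energy in the gas phase.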